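The bonds that have to be made and broken can be read off the step as drawn: `[NH:8]=[CH2:6].[H]/N=[CH:7]\[CH:2](C=C)[NH2:9]>>[H]/[N:9]=[CH:2]\C=C.[H]/N=[CH:7]\[CH2:6][NH2:8]`. Its class: steps of two public data sets, computed anew, in which bonds between the same elements form, break and change their order in the same pattern.

C6-C7 forms and N8-H9 forms; C7-C2 breaks and H9-N9 breaks. C2-N9 rises to a double bond and C6-N8 drops to a single bond.

One reactant is an unsubstituted imine, `[CH2:6]=[NH:8]`. Its carbon, C6, bears two hydrogens and is double-bonded to N8, and N8 bears one hydrogen. The other reactant, `[H]/N=[CH:7]\[CH:2]([NH2:9])C=C`, is an open chain of four carbons. Its reacting centre is C2, which bears one hydrogen, a vinyl group, the amino nitrogen N9 and C7. N9 bears two hydrogens, and one of these is H9. C7 bears one hydrogen and is double-bonded to an unlabelled nitrogen that carries a hydrogen of its own. Neither reactant holds a ring, and neither carries a formal charge. The vinyl group and the imine group on C7 appear unchanged in the products, and none of their bonds stands among the changes.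

H9 passes from the amino nitrogen N9 to the imine nitrogen N8, and C7 passes from C2 to C6. At the saddle point the reacting atoms form a ring of six atoms: C6, C7, C2, N9, H9 and N8.

What is new in `[H]/[N:9]=[CH:2]\C=C` is the double bond between C2 and N9, with one hydrogen on each of these atoms and the vinyl group still on C2. What is new in `[H]/N=[CH:7]\[CH2:6][NH2:8]` is the bond between C6 and C7: C6 is now a methylene group between C7 and N8, and N8 is an amino group that bears the former H9.

Geometries from B3LYP-D3(BJ)/def2-SVP; on them electronic energies in the gas phase, barriers from the separated molecules. At M06-2X/def2-TZVP this step's barrier is 54.3 kcal/mol, at ωB97M-V/def2-TZVP 57.1 kcal/mol: a move by +2.8 kcal/mol. For that change the class's median is +1.9 kcal/mol over 88 steps computed alike; eight of ten lie between +0.4 kcal/mol and +2.6 kcal/mol; this step lies over the upper end of that span. Add the class's median to a barrier at M06-2X/def2-TZVP: in eight of ten or more of these steps the sum lay within 1.5 kcal/mol of the barrier at ωB97M-V/def2-TZVP; on a next step of the class allow for as much. For this step too the sum came within the allowance: 56.2 kcal/mol, 0.9 kcal/mol from its barrier at ωB97M-V/def2-TZVP; the allowance is the longer of the span's two sides, so a step beyond the span's nearer end can still lie within the allowance; without the median added the miss is 2.8 kcal/mol; this step is itself among the 88 steps counted.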